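`C/[N:3]=[CH:1]/[O:9][CH:8]=O>>C[N:3]([CH:1]=[O:9])[CH:8]=O`

`C/[N:3]=[CH:1]/[O:9][C:8](=O)c1cccc(Cl)c1>>C[N:3]([CH:1]=[O:9])[C:8](=O)c1cccc(Cl)c1`

One class holds both reactions shown: taken from left to right as drawn, either one is a Mumm rearrangement.

The hydrogen member and the 3-chlorophenyl member share one reacting core: the atoms C1, N3, O9 and C8, with a methyl group on N3 and a hydrogen atom on C1. On the left-hand side of each member these atoms form an open chain: N3 is double-bonded to C1, C1 is singly bonded to O9, and O9 is singly bonded to C8, which also carries a carbonyl oxygen. On the right-hand side of each member stands an imide: N3 is bonded to both C1 and C8, and C1 and C8 are each a carbonyl carbon. The right-hand side has the N3-C8 bond, which the left-hand side lacks, and the O9-C8 bond is gone. C1-O9 rises to a double bond, and C1-N3 drops to a single bond. The two members differ in one group, and it stands directly on C8, an atom whose bonds change. In the hydrogen member C8 carries a hydrogen atom; in the 3-chlorophenyl member it carries a 3-chlorophenyl ring, joined through a ring carbon. This group stays on C8 on both sides, and the chlorine atom lies further off, on the ring.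

The structures of reactants and products were optimised once, at B3LYP-D3(BJ)/def2-SVP, and their harmonic frequencies come from that level too; two reaction energies within 1.0 kcal/mol of each other are too close to call; otherwise the more negative one is named as the lower; what is compared throughout is the reaction energy at B3LYP-D3(BJ)/def2-SVP in the gas phase; a reaction energy is, for both members, the difference between the reactant and the product, each at its lowest located minimum, left-hand side subtracted from right-hand side; free energy is meant at 298.15 K, with each molecule as an ideal gas at 1 atm.

In electronic energy the hydrogen member shows a reaction energy of -23.0 kcal/mol, the 3-chlorophenyl member one of -19.3 kcal/mol; the two differ by 3.7 kcal/mol, with the hydrogen member the lower.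

For the reaction energy in free energy the calculation returns -22.0 kcal/mol for the hydrogen member and -18.0 kcal/mol for the 3-chlorophenyl member; the hydrogen member's reaction energy is the lower of the two, by 4.0 kcal/mol.

The difference, the 3-chlorophenyl member's reaction energy less the hydrogen member's, is what a formal exchange would cost or give: the 3-chlorophenyl member's reaction forwards together with the hydrogen member's backwards.

The shifts from electronic energy to free energy are +1.0 kcal/mol (the hydrogen member) and +1.3 kcal/mol (the 3-chlorophenyl member); that takes the difference from +3.7 kcal/mol to +4.0 kcal/mol: a change of 0.3 kcal/mol.

From 117 reactions of this class 141 pairs were formed and counted: a pair's difference changes by a median of 0.6 kcal/mol, against 1.6 kcal/mol for a reaction energy alone, both as sizes; in eight pairs out of ten the change is 1.0 kcal/mol or less; 100 pairs can be ranked in electronic energy, and in free energy the ranking is unchanged in 95, reversed in none and lost, as too close, in 5; this pair was itself counted for the class.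

In the case of one more pair from this class, the difference in electronic energy serves as the estimate in free energy, to within 1.0 kcal/mol eight times out of ten; the lower member stays the lower in 95 of 100 pairs that can be ranked; single reaction energies are shifted at least twice as much, 1.6 kcal/mol against 0.6 kcal/mol in the median; agreement between the two settings is counted; the accuracy of the harmonic treatment is a separate matter.

Carried over unchanged, this pair's difference would be off by 0.3 kcal/mol, within the 1.0 kcal/mol allowed; the ranking is the same both times: the hydrogen member lies lower in electronic energy and in free energy.

How often such an estimate holds was counted on some computed cases of the class; for further cases it may hold less often.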